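`C[C@@H:8]1[CH:1]=[CH:6][CH2:5][S@@:2](=O)[O:3]1`

The bonds C5-S2 and C8-O3 of `C[C@@H:8]1[CH:1]=[CH:6][CH2:5][S@@:2](=O)[O:3]1>>C/[CH:8]=[CH:1]/[CH:6]=[CH2:5].O=[S:2]=[O:3]` are the two that have to break. The step drawn here, read from left to right, is a retro-hetero-Diels-Alder loss of sulfur dioxide from a sultine to a diene.

What stands at the reacting atoms? The ring of the sultine runs C8, C1, C6, C5, S2, O3 and back to C8. C8 is a stereocentre that bears a methyl group and one hydrogen. C1 and C6 share the double bond of the ring, with one hydrogen each. C5 is a methylene group between C6 and S2. S2 is a stereocentre too, and bears one oxo oxygen outside the ring.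

What is new in the products? C5-C6 rises to a double bond, C1-C8 rises to a double bond, and C6-C1 drops to a single bond. The open chain ends in a methylene group at C5, and its methyl group on C8 stands trans to C6 across C1-C8. O3-S2 rises to a double bond, and S2 now bears two doubly bonded oxygens.

In this class one molecule passes through the saddle point; level, geometries and harmonic frequencies: B3LYP-D3(BJ)/def2-SVP, gas phase; both barriers count from the reactant at its lowest located minimum. Vibrations keep half a quantum each even at absolute zero: the zero-point energy; its change on the way to the saddle point goes into the barrier. A correction of -1.9 kcal/mol leads from this step's barrier of 18.7 kcal/mol in electronic energy to 16.8 kcal/mol with zero-point energy. -1.7 kcal/mol is the median correction over 324 of the class's steps, and -1.9 kcal/mol to -1.5 kcal/mol holds four in five of them; the step told here lies at the lower end of that range. A margin of 0.2 kcal/mol around the electronic barrier less 1.7 kcal/mol took in at least four in five of these steps: keep it for a further step. On this step the rule predicts 17.0 kcal/mol, the calculation finds 16.8 kcal/mol, 0.2 kcal/mol away, inside the margin.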